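The bonds to be made and broken stand in the labelled reaction `CCC/[N:7]=[CH:3]/[CH:6]=[CH:9]\[O:5][SiH:4](C)C>>CCC[N:7](/[CH:3]=[CH:6]\[CH:9]=[O:5])[SiH:4](C)C`: N7-Si4 is made and O5-Si4 is broken. The step drawn here, read from left to right, is a 1,5-shift of a silyl group from oxygen to nitrogen. The reactant is an open chain that is an imine at one end and a silyl enol ether at the other. Along it, N7 is double-bonded to C3, C3 singly to C6, C6 doubly to C9, and C9 singly to O5, which carries Si4. Beyond C3, N7 bears a propyl group. Si4 bears one hydrogen and two methyl groups. C3, C6 and C9 each bear one hydrogen. The product is an enamine at the nitrogen end and an aldehyde at the oxygen end of the same chain. N7 carries three single bonds, and O5 is bonded to C9 alone. Between these ends, N7-C3 drops to a single bond, C3-C6 rises to a double bond, C6-C9 drops to a single bond, and C9-O5 rises to a double bond. With its hydrogen and its double bond to O5, C9 is the aldehyde carbon. By reaction energy is meant the difference between the reactant and the product, each at its lowest located minimum; the comparison is of electronic energies in the gas phase; the two levels differ in how the energy is computed, not in the structures: the geometries are those of B3LYP-D3(BJ)/def2-SVP. This step's reaction energy reads -1.7 kcal/mol at B3LYP-D3(BJ)/def2-SVP and -0.2 kcal/mol at B3LYP-D3(BJ)/def2-TZVP: the reaction energy shifts by +1.5 kcal/mol. For this class (38 counted steps), the shift has a median of +1.5 kcal/mol, eight of ten from +1.1 kcal/mol to +2.2 kcal/mol; this step is not among those counted; it lies inside that span. On a further step of the class, add 1.5 kcal/mol to its reaction energy at B3LYP-D3(BJ)/def2-SVP to estimate the one at B3LYP-D3(BJ)/def2-TZVP, give or take 0.7 kcal/mol, as far as that span reaches from the median; what the margin covers is the shift's spread among the counted steps, not the error of either level. Worked on this step, -1.7 kcal/mol plus 1.5 kcal/mol makes -0.2 kcal/mol: the value at B3LYP-D3(BJ)/def2-TZVP, to the tenth; without the median shift the two values lie 1.5 kcal/mol apart.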